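The forecaster saw the drawn structures, the list of bonds that change, the level and the medium, and it saw no energy, length or bond order from the calculation. The reactant `C[C@:6]1(c2cccc(C#N)c2)[CH2:4][C:3](=O)[O:2]1` is a four-membered cyclic ester. Its ring holds C3, C4, C6 and O2. C3 carries the carbonyl oxygen, C4 is a methylene, and C6 bears a methyl group and an aryl ring with a cyano group in the meta position. The step is `C[C@:6]1(c2cccc(C#N)c2)[CH2:4][C:3](=O)[O:2]1>>C[C:6](c1cccc(C#N)c1)=[CH2:4].O=[C:3]=[O:2]`. Two bonds break, C4-C3 and C6-O2. Carbon dioxide leaves, and C4-C6 rises to a double bond in the remaining fragment.

How high should the climb be? The forecaster reasoned that O2 would leave C6 in advance of the carbon-carbon cleavage and would take negative charge with it. It expected positive charge to develop on C6. It judged that the methyl group and the aryl ring would both ease that charge because it saw C6 as tertiary and benzylic. It thought the cyano group would blunt that help somewhat, since from the meta position it could pull density away only inductively. The forecaster reasoned that opening the four-membered ring would lower the barrier. It concluded that the barrier should stand below that of an unsubstituted ring, and that the cyano group would keep the difference small.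

What should the saddle point look like? The forecaster expected C6-O2 to stretch further than C4-C3. It reasoned that the unsubstituted methylene at C4 would give the carbon-carbon bond no special help. The forecaster pictured both bonds as partly broken at the saddle point. It concluded that the transition state would be central.

How high is the climb in the calculation? Energies are given in electronic energy at ωB97M-V/def2-TZVP//B3LYP-D3(BJ)/def2-SVP in the gas phase, unless something else is named, and a barrier is counted from the reactant at its lowest located minimum. For the step as a whole the calculation gives a reaction energy of -7.6 kcal/mol in electronic energy between the separate, relaxed molecules of the two sides at ωB97M-V/def2-TZVP//B3LYP-D3(BJ)/def2-SVP in the gas phase. The climb to the saddle point comes out as a 38.9 kcal/mol barrier in electronic energy above the reactant at its lowest located minimum at ωB97M-V/def2-TZVP//B3LYP-D3(BJ)/def2-SVP in the gas phase. The blind forecast of 33.0 kcal/mol for the barrier in electronic energy above the reactant at its lowest located minimum at ωB97M-V/def2-TZVP//B3LYP-D3(BJ)/def2-SVP in the gas phase came out 5.9 kcal/mol too low.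

How far do the two breaking bonds stretch? The optimised path has C4-C3 measuring 1.52 Å at the reactant end of the path and C4-C3 measuring 1.71 Å at the transition state. The forecast of 1.95 Å for C4-C3 came out 0.24 Å too long.

The other ring bond on the list comes with C6-O2 measuring 1.48 Å at the reactant end of the path and C6-O2 measuring 2.26 Å at the transition state. The forecast of 2.15 Å for C6-O2 came out 0.11 Å too short, which counts as a hit.

What motion carries the molecule over the saddle point? The optimised structure there has a single imaginary frequency of 720i cm-1. C4-C3 makes up 69% of the stretching of the two breaking bonds in the imaginary mode, and C6-O2 makes up 31% of the stretching of the two breaking bonds in the imaginary mode.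

The look of the saddle point comes next. The bond orders are of Wiberg's kind, in the IAO basis and the charges are IAO charges, at B3LYP-D3(BJ)/def2-SVP. The calculation places C4-C3 with a bond order of 0.65 at the transition state and C6-O2 with a bond order of 0.15. C4-C6 and O2-C3 are the two bonds drawn double in the products. Here the optimised structure has C4-C6 with a bond order of 1.19 at the transition state and O2-C3 with a bond order of 1.49. C4-C3 has made 32% of its change in bond order, and C6-O2 has made 84% of its change in bond order. On average the two breaking bonds stand at 58% of their change in bond order. The blind forecast that the transition state would be central holds: the saddle point is central.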